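`C[CH3:5].[H]/N=[C-:11]/[NH+:6]=[N:12]\[H]>>[H]/N=[C:11](/[NH:6][NH2:12])[CH2:5]C` is the first reaction and `C[C:10]#[C:2]N.C[C-:14]=[N+:9]=[O:1]>>C[c:10]1[o:1][n:9][c:14](C)[c:2]1N` is the second reaction. Which of the two, the addition of a carbon-hydrogen bond of ethane across a three-atom stretch of a nitrogen-bearing chain or the ring closure of an aminopropyne with a nitrile oxide, has the higher barrier in electronic energy, and is it still the same one in free energy?

Take the first reaction atom by atom. Ethane is a saturated hydrocarbon with one carbon-carbon bond and nothing else but bonds to hydrogen. C5 is one of its carbons, and H5 is one of the hydrogens on C5. The partner of ethane is an open chain of four heavy atoms: a nitrogen bearing a hydrogen, then C11, then N6, then N12. The nitrogen at the head of the chain is double-bonded to C11, C11 is single-bonded to N6, and N6 is double-bonded to N12. Formal charges sit on neighbouring atoms, negative on C11 and positive on N6. N6 and N12 each carry a hydrogen of their own. Ethane is pulled apart at one bond, and its two fragments land on the two ends of the stretch from C11 to N12. The C5-H5 bond breaks, the C5-C11 bond forms and the N12-H5 bond forms, all in the same step. N6-N12 drops to a single bond. In the end structure both formal charges have gone. C11 is a neutral carbon with three neighbours: the doubly bonded nitrogen it held from the start, N6, and C5, which now belongs to an ethyl group. N12 is now a terminal amino nitrogen with the former H5 on it.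

The second reaction starts from an alkyne with different ends. C10 bears a methyl group, C2 bears an amino group, and a triple bond joins the two. The partner of the alkyne is a nitrile oxide, drawn as a short chain: a methyl group on C14, then N9, then O1, with double bonds from C14 to N9 and from N9 to O1. Here too formal charges sit on neighbouring atoms, negative on C14 and positive on N9. The two ends of that chain, C14 and O1, meet the two alkyne carbons. The C2-C14 bond forms and the C10-O1 bond forms, in the same step, so the chain and the alkyne close up into a ring. That ring has five atoms, in the order C10, O1, N9, C14 and C2, and the formal charges have gone from it. Oxygen and nitrogen stand next to each other in the ring. The amino group stays on C2, and the two ring neighbours of C2, C10 and C14, each carry a methyl group. Every hydrogen stays on the atom that held it at the start.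

Set next to each other, the drawings have some features in common. Each partner with formal charges loses them, and each reaction makes a new carbon-carbon bond. The contrasts are plain as well. The first reaction ends in an open chain, the second reaction in a ring. Ethane has only single bonds, while the alkyne brings a triple bond to its reaction. The first reaction carries a hydrogen from carbon over to nitrogen, and the second reaction leaves its hydrogens in place. Side by side, one or more of the bonds that form or break in the first reaction end at a hydrogen atom, in the second reaction none does; both start from two molecules and end as one; the two are paired because their electronic barriers lie within 5.0 kcal/mol, their heavy atoms within three, they share no molecule and are not of one class. In the drawing of the first reaction, the hydrogens sit on the two carbons of ethane and on the three nitrogens of its partner; in the drawing of the second reaction, they sit on the two methyl groups and the amino group.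

All barriers here stand at ωB97M-V/def2-TZVP on geometries from B3LYP-D3(BJ)/def2-SVP in the gas phase; each barrier is counted from the separated molecules. A frequency calculation at B3LYP-D3(BJ)/def2-SVP gives the zero-point and thermal terms; the temperature is 298.15 K.

From electronic energy to free energy, the first reaction's barrier in kcal/mol reads 20.5 (electronic energy), 19.4 (zero-point energy added), 18.6 (enthalpy), 29.6 (free energy, harmonic, 1 atm), 27.9 (free energy, low modes after Grimme, 1 M). For the second reaction, in kcal/mol: 17.9 in electronic energy, 19.2 with zero-point energy, 18.3 as an enthalpy, 31.3 as a free energy (harmonic, 1 atm), 29.1 as a free energy (low modes after Grimme, 1 M).

From 1 atm to 1 M both free-energy barriers fall by 1.9 kcal/mol at 298.15 K (RT ln 24.46): in each reaction two molecules become one saddle point. Apart from the standard state, the last step moves the first reaction's barrier by +0.2 and the second's by -0.3 kcal/mol: the low modes' treatment after Grimme.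

The first reaction's barrier is the higher by 2.6 kcal/mol in electronic energy and the lower by 1.2 kcal/mol in free energy (low modes after Grimme, 1 M): the two have changed places. Zero-point energy changes the first reaction's barrier less the second's by -2.4, the step to enthalpy by +0.1, the step to free energy by -2.0 and the last step by +0.5 kcal/mol; a plus raises the first reaction's barrier against the second's. The largest of the four parts is that of zero-point energy; that step leads in 57 of every 100 pairs of this kind (a hydrogen at the changing bonds in one reaction alone; both from two molecules to one) chosen as this one is, computed alike, in which one step leads at all. With zero-point energy the first reaction's barrier changes by -1.1 and the second reaction's by +1.3 kcal/mol: the lower step is the first reaction's.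

The C5-H5 bond that breaks sits in ethane, on the carbon that ends as the methylene of the ethyl group on C11. The drawings show nine bonds to hydrogen at the start of the first reaction and eight at the start of the second. Above 2,500 cm-1 the first reaction has nine modes in the two separate molecules and eight at the saddle point, the second eight and eight; in both the first count equals the number of bonds to hydrogen atoms; the first reaction has one such mode fewer at its saddle point and one bond to hydrogen that breaks, C5-H5; the second reaction has none fewer and none that breaks. The first reaction's zero-point step has -4.4 from the modes above 2,500 cm-1 and +3.3 kcal/mol from all other modes together, the second's +0.1 and +1.2 kcal/mol: the part of the modes above 2,500 cm-1 is the lower in the first reaction. The zero-point step is the lower where a hydrogen is among the atoms whose bonds form or break, as in 67 of 100 pairs of this kind; here every pair of the kind is counted, whichever step leads, and only the two zero-point steps are compared. In the first reaction one stretch of a bond to hydrogen, a mode above 2,500 cm-1, is there in the two separate molecules and not at the saddle point: that of the bond that breaks; its zero-point energy comes off the barrier; the modes above 2,500 cm-1 put 4.5 kcal/mol between the two zero-point steps, and all other modes together close 2.1 kcal/mol of that gap again.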